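A: In `CC[C:9]1=[C:2](Cl)[CH2:4][C:8](=[O:7])[CH2:3]1>>CC[C:9]([C:2](Cl)=[CH2:4])=[CH2:3].[C-:8]#[O+:7]` nothing new is joined: the bonds to break are C4-C8 and C3-C8.

B: Then what is there to make?

A: Bond order, at bonds already in place. C4-C2 rises to a double bond, C9-C3 rises to a double bond, and C2-C9 drops to a single bond. C8-O7 is drawn double in the ketone and triple in the product.

B: Walk me round the ring in `CCC1=C(Cl)CC(=O)C1`.

A: Five atoms as drawn: C9, C2, C4, C8, C3, and back to C9. C9 bears the ethyl group, C2 bears the chlorine, and these two carbons share the ring double bond. C4 and C3 are methylene carbons, and C8, the carbonyl carbon, is bonded to both of them.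

B: So the carbonyl carbon is cut out at both its ring bonds. What leaves?

A: C8 leaves with O7 as carbon monoxide, `[C-]#[O+]`. The ring is gone, and the four carbons C4, C2, C9 and C3 remain as an open chain, the diene `C=C(Cl)C(=C)CC`.

B: Do the substituents move?

A: Chlorine stays on C2 and the ethyl group stays on C9, now the two inner carbons of the diene. C4 and C3 are its two methylene ends, and each keeps both its hydrogens.

B: Are those two ends alike?

A: They differ as drawn: C4 is bonded to the chlorine-bearing C2, C3 to the ethyl-bearing C9. So the two bonds to C8 are different bonds, with different neighbours.

B: How high is the saddle point for this loss of carbon monoxide?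

A: No structure was relaxed in a solvent: each number there rests on single points at the gas-phase geometries and is set against the gas phase; energies are electronic, at B3LYP-D3(BJ)/def2-SVP, the barrier counted from the minimum at the reactant end of the path; 0.5 kcal/mol or less counts as about the same. The calculation finds a barrier of 55.3 kcal/mol in the gas phase.

B: In acetonitrile the conductor-like model raises the barrier by 2.1 kcal/mol and SMD raises it by 4.2 kcal/mol.

A: In toluene the conductor-like model raises the barrier by 1.2 kcal/mol and SMD raises it by 3.4 kcal/mol.

B: Acetonitrile leaves the barrier 0.9 kcal/mol above where toluene leaves it, both in the conductor-like model.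

A: Charges are IAO charges.

B: The labelled atoms are the ring carbons C9, C2, C4, C8 and C3 and the oxygen O7; at them C4-C8 and C3-C8 break, C4-C2 and C9-C3 rise to double bonds, C2-C9 drops to a single bond and C8-O7 gains bond order.

A: At the transition state the labelled atoms bear 0.41 e less charge, signs aside, than at the reactant end of the path.

B: Take 100 steps computed alike whose labelled atoms bear over 0.10 e less charge, signs aside, at the transition state: acetonitrile in the conductor-like model lowers the barrier in 31 of them, leaves it about the same in 36 and raises it in 33; this step is among the 33 with the higher barrier; in SMD acetonitrile raises this step's barrier.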